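As drawn, the diene `C[C:7]([CH:9]=[CH2:6])=[CH2:4]` carries a methyl group on C7, an inner carbon, and ends in the two methylene carbons C4 and C6. In the alkene partner `O=C/[CH:1]=[CH:8]/C(F)(F)F`, C1 bears the aldehyde group and C8 bears the trifluoromethyl group. C6-C1 forms and C4-C8 forms. C6-C9, C7-C4 and C1-C8 each drop to a single bond, while C9-C7 rises to a double bond. The product is a cyclohexene, `CC1=CC[C@H](C=O)[C@@H](C(F)(F)F)C1`. At the saddle point the reacting atoms form a ring of six atoms, in the exo arrangement, with the aldehyde carbonyl group s-cis to the C1-C8 double bond.

The forecaster reasoned that the aldehyde and the trifluoromethyl group both pull electron density from the alkene. It reasoned that this should ease the interaction with the methyl-bearing diene, so the barrier was expected to lie below that of a plain alkene. The forecaster thought that the approach of C8 to C4 would add some cost. For the reaction energy, the forecaster argued that trading two pi bonds for two sigma bonds should release much energy, and it expected the two neighbouring substituents on the ring to take a little of that back.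

On conventions, the level is ωB97M-V/def2-TZVP//B3LYP-D3(BJ)/def2-SVP in the gas phase and the energies are given in electronic energy, unless something else is named; a barrier is counted from the separated molecules. For this saddle point the calculation gives a 13.5 kcal/mol barrier in electronic energy above the separated molecules at ωB97M-V/def2-TZVP//B3LYP-D3(BJ)/def2-SVP in the gas phase. The blind forecast of 17.5 kcal/mol for the barrier in electronic energy above the separated molecules at ωB97M-V/def2-TZVP//B3LYP-D3(BJ)/def2-SVP in the gas phase came out 4.0 kcal/mol too high. Across the whole step the result is a reaction energy in electronic energy between the separate, relaxed molecules of the two sides at ωB97M-V/def2-TZVP//B3LYP-D3(BJ)/def2-SVP in the gas phase that comes to -49.1 kcal/mol. Concerning this second quantity, the blind forecast of -38.0 kcal/mol for the reaction energy in electronic energy between the separate, relaxed molecules of the two sides at ωB97M-V/def2-TZVP//B3LYP-D3(BJ)/def2-SVP in the gas phase came out 11.1 kcal/mol too high.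

The same saddle point can be quoted in other kinds of energy. With the vibrational ground state included, one obtains a 15.1 kcal/mol barrier in electronic energy with zero-point energy above the separated molecules at ωB97M-V/def2-TZVP//B3LYP-D3(BJ)/def2-SVP in the gas phase. The enthalpy of activation is the electronic energy difference between saddle point and reactants, supplemented by zero-point and thermal contributions and the pressure-volume term. Here it appears as a 14.4 kcal/mol barrier in enthalpy above the separated molecules at ωB97M-V/def2-TZVP//B3LYP-D3(BJ)/def2-SVP in the gas phase. The next kind is a 28.4 kcal/mol barrier in free energy (harmonic, 1 atm) above the separated molecules at ωB97M-V/def2-TZVP//B3LYP-D3(BJ)/def2-SVP in the gas phase. A different handling of the low modes yields a 29.1 kcal/mol barrier in free energy (low modes after Grimme, 1 atm) above the separated molecules at ωB97M-V/def2-TZVP//B3LYP-D3(BJ)/def2-SVP in the gas phase. Changing the standard state as well leaves a 27.2 kcal/mol barrier in free energy (low modes after Grimme, 1 M) above the separated molecules at ωB97M-V/def2-TZVP//B3LYP-D3(BJ)/def2-SVP in the gas phase.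

The level of theory is the other variable examined: keeping the structures of the saddle point and of the minima on both sides as B3LYP-D3(BJ)/def2-SVP gave them, the barrier in electronic energy above the separated molecules in the gas phase is 5.2 kcal/mol at B3LYP-D3(BJ)/def2-SVP, 10.0 kcal/mol at M06-2X/6-311+G(d,p), 12.5 kcal/mol at M06-2X/def2-TZVP, 9.3 kcal/mol at ωB97X-D/def2-SVP and 13.5 kcal/mol at ωB97M-V/def2-TZVP. The continuum media come last. For acetonitrile, going from the gas phase to the SMD (solvation model based on density) continuum model of acetonitrile at B3LYP-D3(BJ)/def2-SVP, in electronic energy, moves the barrier, counted from the separated molecules, by 0.9 kcal/mol, which counts as about the same. For toluene, going from the gas phase to the SMD (solvation model based on density) continuum model of toluene at B3LYP-D3(BJ)/def2-SVP, in electronic energy, moves the barrier, counted from the separated molecules, by 0.6 kcal/mol, which counts as about the same.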